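`CC(C)(C)C[C@:7]1([O:2]C)[N:8]=[N:6]1`

Take the bonds C7-N8 and C7-N6 in `CC(C)(C)C[C@:7]1([O:2]C)[N:8]=[N:6]1>>CC(C)(C)C[C:7][O:2]C.[N:8]#[N:6]`: you have to break both, and you make no bond between atoms that stood apart. The step drawn here, read from left to right, is a loss of dinitrogen from a diazirine to a carbene. What is the molecule on the left, `C[O:2][C:7]1(CC(C)(C)C)[N:8]=[N:6]1`? It is a three-membered ring of one carbon and two nitrogens. The ring carbon, C7, carries two groups outside the ring: a methoxy group, bound through O2, and a methylene carbon that bears a tert-butyl group. And the two nitrogens, N8 and N6? Each carries no group at all, and the bond between them, N8-N6, is drawn double. What do you find on the right? Two separate molecules. One is `C[O:2][C:7]CC(C)(C)C`, the carbene, in which C7 has two neighbours, O2 and the methylene carbon, where the left side shows four. Look closely at that atom: it carries no hydrogen, and no charge is drawn on it. The other is `[N:8]#[N:6]`, dinitrogen, made of N8 and N6 alone, and there you see N8-N6 drawn as a triple bond. Both levels are run on one set of geometries, from B3LYP-D3(BJ)/def2-SVP; the comparison is of electronic energies in the gas phase; reaction energies are differences between the separate, relaxed molecules of the two sides. At M06-2X/def2-TZVP this step's reaction energy is -0.5 kcal/mol; at ωB97M-V/def2-TZVP it is -3.0 kcal/mol; the shift is -2.5 kcal/mol. Among the 107 steps counted for this class, the same change of level shifts the reaction energy by -2.6 kcal/mol in the median, by -2.9 kcal/mol to -1.8 kcal/mol in eight of ten; this step is among those counted and lies inside that span. For a further step of this class, take 2.6 kcal/mol off the value at M06-2X/def2-TZVP, and the result estimates that step's reaction energy at ωB97M-V/def2-TZVP, give or take 0.8 kcal/mol, that span's farthest reach from its median; what the margin covers is the shift's spread among the counted steps, not the error of either level. For this step the rule yields -0.5 kcal/mol less 2.6 kcal/mol, that is -3.1 kcal/mol, against -3.0 kcal/mol at ωB97M-V/def2-TZVP, 0.1 kcal/mol away, inside the margin.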